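Question: how does `C[O:3][C:8](O)(O)[CH2:1][C:6]#N` fragment into `C=C(O)O` and `COC#N`, in what sequence do its bonds change, and how high is the barrier?

Read the drawn structures to begin with. C8 is a saturated carbon that bears two hydroxyl groups, the methoxy oxygen O3 and the methylene carbon C1. C1 in turn carries the cyano carbon C6, which is triply bonded to nitrogen. O3 holds a methyl group on its other side. In the products O3 is joined to C6, and the methoxy group and the cyano group leave as one molecule. What remains is C8 with its two hydroxyl groups, doubly bonded to C1. The labelled reaction is `C[O:3][C:8](O)(O)[CH2:1][C:6]#N>>O[C:8](O)=[CH2:1].C[O:3][C:6]#N`. Three bonds are made or cut. The bond O3-C6 forms. The bond C1-C6 breaks. The bond C8-O3 breaks. The bond C8-C1 rises to a double bond. The reacting atoms C8, O3, C6 and C1 form a ring of four atoms at the transition state.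

What would one expect from these structures alone? The forecaster reasoned that the lone pairs of the two hydroxyl groups push electron density onto C8 and should make the departure of O3 easy. It reasoned that the carbon left behind would be stabilised by two oxygens, so C8-O3 should change before O3-C6. The forecaster judged the attack of a neutral ether oxygen on the cyano carbon to be slow and geometrically awkward. It expected the oxygen to leave C8 and swing toward C6, with the remaining changes completing afterward. The forecaster therefore pictured a path in two stages through one saddle point. The forecaster argued that a four-centre oxygen migration with the cutting of an unactivated carbon-carbon bond should cost a great deal of energy. It thought that the transition state would be central.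

Now follow the path from the reactant end. Two conventions are needed: bond orders are Wiberg bond orders in the IAO basis, and energies are given in electronic energy at B3LYP-D3(BJ)/def2-SVP in the gas phase, unless something else is named, and a barrier is counted from the minimum at the reactant end of the path. The place to look at on the climb is the ring of reacting atoms, with O3 between C8 and C6: 26% into the stretch of the path in which the bonds change, the electronic energy at B3LYP-D3(BJ)/def2-SVP in the gas phase stands at 52.1 kcal/mol above the minimum at the reactant end of the path; O3-C6 is 2.00 Å long (bond order 0.18), C1-C6 is 1.47 Å long (1.02), C8-O3 is 1.84 Å long (0.53). Where does the top of the path lie? The transition state lies at 51% of the stretch of the path in which the bonds change. The climb to that top comes out in the calculation as a 65.3 kcal/mol barrier in electronic energy above the minimum at the reactant end of the path at B3LYP-D3(BJ)/def2-SVP in the gas phase. A single-point energy on the same geometries yields a 71.7 kcal/mol barrier in electronic energy above the minimum at the reactant end of the path at ωB97M-V/def2-TZVP//B3LYP-D3(BJ)/def2-SVP in the gas phase. On the height, the blind forecast of 45.0 kcal/mol for the barrier in electronic energy above the minimum at the reactant end of the path at B3LYP-D3(BJ)/def2-SVP in the gas phase came out 20.3 kcal/mol too low. As to the location of the saddle point, the blind forecast that the transition state would be central holds: judged by how far the bond changes have come, the transition state is central.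

Next, look at the carbon-carbon bond to the cyano group at the far end of the stretch, where the two fragments separate: 99% into the stretch of the path in which the bonds change, the electronic energy at B3LYP-D3(BJ)/def2-SVP in the gas phase stands at 48.5 kcal/mol above the minimum at the reactant end of the path; O3-C6 is 1.31 Å long (bond order 1.12), C1-C6 is 2.34 Å long (0.11), C8-O3 is 2.58 Å long (0.01). Do the bonds change one after the other? Along the path C8-O3 changes before C1-C6. Likewise, along the path C1-C6 lags behind O3-C6. For the two bonds at O3, the blind forecast that C8-O3 would change before O3-C6 along the path has the numbers leaning in its favour: the bond orders on the climb put C8-O3 ahead, though the lead is not large enough on every measure for a firm call. The forecast that the path would run in two stages does not hold: the path runs in one stage.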